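Which bonds have to be made in `[CH2:8]=[CH:3][CH:1]=[O:6].C1C[CH:7]=[CH:9]1>>C1C[C@H:7]2[O:6][CH:1]=[CH:3][CH2:8][C@@H:9]12`, and which have to be broken? The step drawn here, read from left to right, is a hetero-Diels-Alder reaction of a heterodiene with an alkene. Start with the left side. You have `[CH2:8]=[CH:3][CH:1]=[O:6]`, propenal, a chain of three carbons: the methylene end C8 is double-bonded to C3, and the aldehyde carbon C1 is double-bonded to O6. Its partner is `[CH:7]1=[CH:9]CC1`, cyclobutene, a four-membered ring with its double bond at C9-C7. What must be made? C8-C9 forms, and O6-C7 forms. What must be broken? No atom pair comes apart outright. C8-C3 drops to a single bond, C1-O6 drops to a single bond, and C9-C7 drops to a single bond, while C3-C1 rises to a double bond. And the right side? You now have one molecule, `[CH:3]1=[CH:1][O:6][C@@H:7]2CC[C@@H:9]2[CH2:8]1`, with two rings: a six-membered ring of O6, C1, C3, C8, C9 and C7, fused at C9-C7 to the four-membered ring of cyclobutene. What sits at the reacting atoms? C8 carries two hydrogens; C3, C1, C7 and C9 carry one each. C7 and C9 are stereocentres in the product as drawn.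

A single level serves throughout, B3LYP-D3(BJ)/def2-SVP in the gas phase, for geometries and harmonic frequencies too; throughout this class two molecules become one; each reaction energy is the difference between the separate, relaxed molecules of the two sides: what the product side has, less what the reactant side has; 298.15 K, every species an ideal gas at 1 atm. This step's reaction energy is -37.0 kcal/mol in electronic energy and -18.2 kcal/mol in free energy: a correction of +18.8 kcal/mol. Two molecules end as one, so free motion has turned into vibration: the entropy term alone comes to +14.4 kcal/mol; the remaining +4.4 kcal/mol of the correction comes from zero-point energy and thermal enthalpy. Over 22,021 computed steps of every class in which two molecules become one (up to 28 non-hydrogen atoms), the corrections centre on a median of +18.1 kcal/mol, with four in five between +16.1 kcal/mol and +19.7 kcal/mol; where no class is known, add 18.1 kcal/mol to the electronic reaction energy and keep a margin of 2.0 kcal/mol. That count is mostly of cycloadditions, though, and a whole class of any kind can lie outside its margin, often at about 15 kcal/mol. In this class by itself 174 steps are counted: a median correction of +19.1 kcal/mol, with four in five from +18.3 kcal/mol to +19.8 kcal/mol; the step told here stands inside that range. The reaction energy in free energy of a further step of this class is estimated by its electronic reaction energy plus 19.1 kcal/mol, the margin being 0.8 kcal/mol, that range's farthest reach from its median; such a margin covers the correction alone and says nothing of how accurate either reaction energy is. Here the rule by the count of molecules yields -18.9 kcal/mol and the calculation -18.2 kcal/mol: a gap of 0.7 kcal/mol, inside that rule's margin of 2.0 kcal/mol. The class's rule on this step: -37.0 kcal/mol plus 19.1 kcal/mol gives -17.9 kcal/mol, 0.3 kcal/mol from the computed -18.2 kcal/mol, inside the class's margin of 0.8 kcal/mol; of the two the class's rule lands nearer.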